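Which bonds have to be made and broken in `CO[C:2]1=[C:6](OC)[C@@H:7](Oc2ccccc2)[C:8]1=O>>CO[C:2](/[C:6](OC)=[CH:7]/Oc1ccccc1)=[C:8]=O`? C8-C7 breaks, and it is the one bond on the list that is lost outright. No new bond forms between atoms that were apart. The other three changes are changes of order: C8-C2 rises to a double bond, C6-C7 rises to a double bond, and C2-C6 drops to a single bond.

What does the starting structure look like? In `CO[C:2]1=[C:6](OC)[C@@H:7](Oc2ccccc2)[C:8]1=O` the carbons C2, C6, C7 and C8 make a four-membered ring, a cyclobutenone. C2 and C6 are joined by the ring's double bond, and each of them bears a methoxy group. C7 is the saturated ring carbon and a stereocentre, with one hydrogen and a phenoxy group on it. C8 is the carbonyl carbon, bonded to C2 and to C7 within the ring.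

What comes out at the other end? The product `CO[C:2](=[C:8]=O)/[C:6](=[CH:7]/Oc1ccccc1)OC` is an open chain, and the phenyl ring is the one ring left in it. C8 is now the central carbon of a ketene, doubly bonded to its oxygen and to C2. C2 keeps its methoxy group and is singly bonded to C6. C6 keeps its methoxy group and is doubly bonded to C7. C7 keeps its hydrogen and its phenoxy group, and it is no longer a stereocentre.

Does any substituent change its place? None does: each group stays on the carbon that bears it in the ring, and the oxygen of the carbonyl stays on C8. All the changes lie in the carbon skeleton.

How high is the barrier to this ring opening?

No structure was relaxed in a solvent: each number there rests on single points at the gas-phase geometries and is set against the gas phase; energies are electronic, at B3LYP-D3(BJ)/def2-SVP, the barrier counted from the minimum at the reactant end of the path; 0.5 kcal/mol or less counts as about the same. For the opening of the ring, the calculation gives a barrier of 24.2 kcal/mol in the gas phase. In acetonitrile the conductor-like model raises the barrier by 1.3 kcal/mol and SMD raises it by 1.5 kcal/mol. In toluene the conductor-like model raises the barrier by 0.7 kcal/mol and SMD raises it by 1.1 kcal/mol. Acetonitrile leaves the barrier 0.6 kcal/mol above where toluene leaves it, both in the conductor-like model. Charges are IAO charges. The labelled atoms are C2, C6, C7 and C8, the four carbons of the ring as drawn in the reactant, and at them C8-C7 breaks, C8-C2 and C6-C7 rise to double bonds, and C2-C6 drops to a single bond. The labelled atoms bear about as much charge, whatever its sign, at the transition state as at the reactant end of the path. In every 100 steps computed alike whose labelled atoms bear about as much charge, signs aside, at the transition state, acetonitrile in the conductor-like model lowers the barrier in 46, raises it in 18 and leaves it about the same in 36: this step belongs to the 18 with the higher barrier; in SMD acetonitrile raises this step's barrier.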